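Look at `CC(C)C/[N:9]=[C:7](\C)[N-:3][N+:5]#[C:2]C>>CC(C)C[n:9]1[c:2](C)[n:5][n:3][c:7]1C` and ask which bonds have to be made and broken. As drawn, from left to right, this step is a ring closure of an N-imidoyl nitrile imine to a 4H-1,2,4-triazole. What must you make? One bond, C2-N9, and nothing has to break outright. Now walk along the open chain of the reactant. C2 carries a methyl group and is drawn with a triple bond to N5, which bears the formal positive charge. N5 is joined to N3, which bears the formal negative charge. N3 is joined to C7, which carries a second methyl group and a double bond to N9. N9 carries an isobutyl group. The two ends of this chain are C2 and N9. What else has to change when they join? C7-N9 drops to a single bond, N3-C7 rises to a double bond, and C2-N5, drawn triple in the reactant, is drawn double in the product. And what do you get? The product, `C[c:7]1[n:3][n:5][c:2](C)[n:9]1CC(C)C`, is a neutral five-membered ring, and N9 is now bonded to both C2 and C7. Geometries from B3LYP-D3(BJ)/def2-SVP; on them electronic energies in the gas phase, barriers from the reactant at its lowest located minimum. At B3LYP/def2-SVP this step's barrier is 6.6 kcal/mol, at B3LYP-D3(BJ)/def2-SVP 4.8 kcal/mol: a move by -1.8 kcal/mol. Its class, 65 steps computed alike, has a median of -1.5 kcal/mol for that change, with eight of ten from -1.7 kcal/mol to -1.1 kcal/mol: this step lies under the lower end of that span. What carries over to a next step computed alike is the barrier at B3LYP/def2-SVP plus the class's median, with an allowance of 0.4 kcal/mol, as an estimate of the barrier at B3LYP-D3(BJ)/def2-SVP: of the steps counted, eight of ten or more bear that out. If nothing is added, this step's barrier at B3LYP/def2-SVP is 1.8 kcal/mol off the one at B3LYP-D3(BJ)/def2-SVP; the sum with the median, 5.1 kcal/mol, is 0.3 kcal/mol off, within the allowance; the allowance is the greater distance from the median to an end of the span, so a step past the end nearer the median may still lie within it. This step is itself among the 65 steps counted.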